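Two small molecules meet here. One is `[N:6]#[C:4]CO`, a nitrile whose carbon C4 bears a hydroxymethyl group and whose nitrogen N6 stands at the open end of the triple bond. The other is `[H]/N=[CH:1]/[O:7]C`, in which the carbon C1 carries one hydrogen, a double bond to an imine nitrogen and the methoxy oxygen O7. The product is `[H]/N=C/N=C(/CO)OC`.

Which bonds must change to get there? N6-C1 forms and C4-O7 forms, while C1-O7 breaks. The methoxy group thus moves from C1 to C4, and N6 takes its place on C1. The reacting atoms C1, O7, C4 and N6 form a ring of four atoms at the transition state.

What would one expect from the structures alone? The forecaster reasoned that a four-centre exchange of this kind gives poor overlap and should be costly. It reasoned that N6 attacks only weakly and that C1 should be a reluctant target, since O7 was thought to donate into it. With no medium to steady developing charge, the barrier was expected to be high.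

On the sequence, the forecaster pictured the lone pair of N6 reaching for C1 as the opening motion. It reasoned that C4 would accept O7 only once N6 had begun to donate into C1, so C4-O7 should come second. The forecaster concluded that the path would run in two stages, nitrogen attack and then oxygen migration. The forecaster judged reactants and product to be close in energy, and so the transition state was expected to be central.

Two conventions are needed for the walk along the path. For the energies, unless something else is named, an energy here is an electronic energy at B3LYP-D3(BJ)/def2-SVP in the gas phase, and a barrier is counted from the complex of the two partners. For the bonds, the bond orders are of Wiberg's kind, in the IAO basis.

Where do the four ring atoms stand on the reactant side of the stretch? In the calculation, at 24% of the stretch of the path in which the bonds change the electronic energy at B3LYP-D3(BJ)/def2-SVP in the gas phase is 49.7 kcal/mol above the complex of the two partners, with N6-C1 at 2.24 Å (bond order 0.07), C4-O7 at 1.94 Å (0.16), C1-O7 at 1.44 Å (0.89).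

The next place to look is the top of the profile, with the same three distances in view. There, at 51% of that stretch the energy is 76.2 kcal/mol, with N6-C1 at 1.94 Å (bond order 0.42), C4-O7 at 1.59 Å (0.63), C1-O7 at 1.68 Å (0.56).

How high is that top? The path's own level yields a 76.2 kcal/mol barrier in electronic energy above the complex of the two partners at B3LYP-D3(BJ)/def2-SVP in the gas phase. A single-point energy on the same geometries gives a 76.5 kcal/mol barrier in electronic energy above the complex of the two partners at ωB97M-V/def2-TZVP//B3LYP-D3(BJ)/def2-SVP in the gas phase. The blind forecast of 40.0 kcal/mol for the barrier in electronic energy above the complex of the two partners at B3LYP-D3(BJ)/def2-SVP in the gas phase came out 36.2 kcal/mol too low.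

As to where the saddle point sits, the blind forecast that the transition state would be central holds: judged by how far the bond changes have come, the transition state is central.

Now the sequence of the two new bonds. The forecast that N6-C1 would change before C4-O7 along the path is one that the numbers lean against: they put C4-O7 ahead, though not by enough on every measure for a firm call.

That leaves the shape of the path: the forecast that the path would run in two stages does not hold: the path runs in one stage.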